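A: Take the reactant, `O=[CH:1][C:4](=O)C[CH:9]=[O:2]`. C4 is a ketone carbon. On one side it carries the aldehyde carbon C1. On the other side it carries a methylene group, and that methylene carries a second aldehyde, carbon C9 with its oxygen O2.
B: In the labelling of the second channel, `O=[CH:1][C:4](=O)[CH2:5][CH:9]=O`, the methylene carbon is C5. What does each channel do with this skeleton?
A: Channel 1 is `O=[CH:1][C:4](=O)C[CH:9]=[O:2]>>O=[CH:1][O:2][CH:9]1C[C:4]1=O`. C4-C1 breaks, C1-O2 forms, C4-C9 forms, and C9-O2 drops to a single bond. The product is one molecule, `O=[CH:1][O:2][CH:9]1C[C:4]1=O`: a three-membered ring that holds the ketone carbon, with the formyl group now attached through oxygen to C9.
B: And channel 2?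
A: It is `O=[CH:1][C:4](=O)[CH2:5][CH:9]=O>>O=[C:4]=[CH2:5].O=[CH:1][CH:9]=O`. C4-C1 breaks here too, C5-C9 breaks, C1-C9 forms, and C5-C4 rises to a double bond. Two molecules result, `[CH2:5]=[C:4]=O` and `O=[CH:1][CH:9]=O`. In each channel the reacting atoms form a ring of four atoms at the transition state.
B: A forecast was made from the structures alone. What did it argue?
A: The forecaster reasoned that channel 1 would have to close a tight three-membered ring and hand over the formyl group at once. It expected that double demand to keep the barrier of channel 1 up. The forecaster argued that channel 2 would give two open-chain products with no small ring to build. It also thought that the bond between the methylene and the second aldehyde carbon should loosen readily between two carbonyl groups. The forecaster expected that channel 2 would have the lower barrier, and it guessed a value for the gap.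
B: Then the geometries. What does the saddle point of channel 1 look like?
A: For the three bonds that form or break, the calculation gives C4-C9 at 1.84 Å and C1-O2 at 1.69 Å and C4-C1 at 2.00 Å at the transition state of channel 1.
B: And the other saddle point?
A: There the calculation gives C1-C9 at 1.86 Å and C5-C9 at 1.69 Å and C4-C1 at 2.23 Å at the transition state of channel 2.
B: How far have the bonds of channel 2 come?
A: A word on the measure: the bond orders are of Wiberg's kind, in the IAO basis and the charges are IAO charges, at B3LYP-D3(BJ)/def2-SVP on the data set's geometries. By that measure C4-C1 is further along than C5-C9 at the transition state of channel 2, and at the transition state of channel 2, C5-C9 is less advanced than C1-C9.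
B: Where does each saddle point stand between its two sides?
A: By the calculation, the transition state is central in both channels.
B: What of the charges on the ketone carbon and its partners?
A: In channel 1 the calculation puts 0.29 e on C4 at the transition state of channel 1 and -0.40 e on O2. In channel 2 it puts 0.48 e on C4 at the transition state of channel 2 and -0.36 e on C5.
B: Now the energies. Under which convention?
A: For what comes next, the level is B3LYP-D3/TZVP in the gas phase and the energies are given in electronic energy, unless something else is named; a barrier is counted from the reactant as the data set optimised it on its own. The energies are the RGD1 data set's own, at B3LYP-D3/TZVP; the set assigned each saddle point to its reaction with a trained classifier and reports no path followed from any of them at a DFT level; bond orders and charges are ours, at B3LYP-D3(BJ)/def2-SVP on the data set's geometries.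
B: The reaction energies?
A: On those, the reaction energy in electronic energy at B3LYP-D3/TZVP in the gas phase (between the molecules of the two sides, each as the data set optimised it on its own) on channel 1, 23.3 kcal/mol, and that on channel 2, 23.4 kcal/mol, are about the same.
B: And the barriers?
A: On the two barriers: the blind forecast that channel 2 would have the lower barrier holds: the barrier in electronic energy at B3LYP-D3/TZVP in the gas phase (above the reactant as the data set optimised it on its own) on channel 1, 79.4 kcal/mol, is higher than that on channel 2, 68.6 kcal/mol. On the gap between them: the blind forecast of 12.0 kcal/mol for the gap by which channel 2 would lie below the other, both barriers taken in electronic energy at B3LYP-D3/TZVP in the gas phase (above the reactant as the data set optimised it on its own), came out 1.2 kcal/mol too large, which counts as a hit.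
B: What is the gap itself?
A: From the calculation, the barrier in electronic energy at B3LYP-D3/TZVP in the gas phase (above the reactant as the data set optimised it on its own) of channel 2 lies 10.8 kcal/mol below that of channel 1. No winner is named among these channels: the data set holds further channels from this reactant that are not told here.
B: How do the two saddle points compare in the bond that both channels break?
A: For that shared bond, C4-C1 at the transition state of channel 1, 2.00 Å, is shorter than that bond at the transition state of channel 2, 2.23 Å.
B: Does the C4-C1 distance at the transition state go along with the barrier here?
A: In this pair the lower barrier in electronic energy at B3LYP-D3/TZVP in the gas phase goes with the longer C4-C1 distance at the transition state.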